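I start from the drawing, `[H]/N=[CH:4]/[CH:6](N)[C:3](=O)[OH:8]`. C6 sits in the middle. It carries an amino group, the imine carbon C4 and the carboxyl carbon C3. C3 holds a carbonyl oxygen and the hydroxyl oxygen O8. The products are `N[CH:6]=[C:3]=O` and `[H]/N=[CH:4]/[OH:8]`. So O8 has to leave C3 and land on C4. I list the changes. C4-O8 forms. C6-C4 breaks. C3-O8 breaks. The atoms O8, C3, C6 and C4 close a ring of four at the saddle point.

What would one expect from the structures alone? The forecaster reasoned that a four-centre step of this kind should cost a great deal, and that polarity should ease it: the imine carbon was taken as electrophilic, the hydroxyl oxygen as nucleophilic, the amino group as pushing electrons toward the emerging ketene. The forecaster also expected the oxygen to attack the imine carbon early, with the carbon-carbon scission waiting until the hydroxyl had begun to loosen from the carboxyl carbon. The new carbon-oxygen bond should then be the more advanced of the two, and the carbon-carbon bond should be stretched yet still partly bonded.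

Now the geometry. I take it at B3LYP-D3(BJ)/def2-SVP, gas phase. The saddle point shows C4-O8 at 1.50 Å and C6-C4 at 1.70 Å and C3-O8 at 2.15 Å at the transition state. On the new bond: the forecast of 1.85 Å for C4-O8 came out 0.35 Å too long. On the carbon-carbon bond: the forecast of 2.05 Å for C6-C4 came out 0.35 Å too long.

How far has each bond come? C4-O8 has come 67% of the way from its reactant to its product Wiberg bond order, and C6-C4 has come 29% of the way from its reactant to its product Wiberg bond order. The hydroxyl departure: C3-O8 has come 82% of the way from its reactant to its product Wiberg bond order. On the comparison: the blind forecast that C4-O8 would be further along than C6-C4 at the transition state holds: at the transition state C6-C4 is less advanced than C4-O8. As for the sequence, along the path C4-O8 changes before C6-C4, and along the path C3-O8 changes before C6-C4.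

Where does the saddle point lie? At this level the transition state is central, and the path runs in one stage.

Only now the energy. This level gives a barrier of 80.5 kcal/mol in electronic energy above the minimum at the reactant end of the path. The step ends at a reaction energy of 24.8 kcal/mol in electronic energy. On the height: the forecast of 52.0 kcal/mol for the barrier in electronic energy came out 28.5 kcal/mol too low.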